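The forecaster in this case had the drawn structures, the bonds that change, the level, the medium and the question put to it, and it had no number from the calculation. The step before it was `CC(=O)[C:1](/[CH:6]=[CH:3]/COC[CH:4]=[CH2:2])=[CH2:9]>>CC(=O)[C:1]1=[CH:6][C@@H:3]2COC[C@@H:4]2[CH2:2][CH2:9]1`. The step drawn here, read from left to right, is an intramolecular Diels-Alder reaction.

Read from the drawing, the reactant carries an acetyl group on C1. C1 is double-bonded to the terminal carbon C9 and singly bonded to C6, and C6 is double-bonded to C3. From C3 a chain of a methylene group, the ether oxygen and a second methylene group runs to C4, which is double-bonded to the terminal carbon C2. In the drawn step C3-C4 forms and C9-C2 forms. C6-C1 rises to a double bond, and C3-C6, C1-C9 and C4-C2 each drop to a single bond. The product holds a six-membered carbocycle bearing the acetyl group, fused to a five-membered ring that contains the ether oxygen.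

From these structures the forecaster argued toward the two forming distances, the position of the saddle point and the barrier. The forecaster reasoned that the short tether would stop the two ends of the alkene from reaching C3 and C9 evenly. It reasoned that the tether would hold C3 and C4 close so that C3-C4 should be the shorter distance at the saddle point and C9-C2 the longer. The forecaster judged that the acetyl group on C1 would polarise the system only weakly against a plain alkene. It expected a central transition state. The forecaster expected the barrier to reflect a neutral cycloaddition of an unactivated alkene, with some help from the tether and from dispersion.

The calculation can now be taken item by item, beginning with the geometry. It locates a saddle point with a single imaginary frequency of 427i cm-1, and along the path the bonds change in one stage. The optimised structure has C3-C4 at 2.40 Å at the transition state. The forecast of 2.15 Å for C3-C4 turned out 0.25 Å too short. At the other end of the alkene stands C9-C2 at 2.19 Å. The forecast of 2.40 Å for C9-C2 turned out 0.21 Å too long. The closed rings carry C3-C4 at 1.55 Å at the product end of the path and C9-C2 at 1.53 Å.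

The motion across the saddle point can be read from the imaginary mode. There, C3-C4 makes up 34% of the stretching of the two forming bonds in the imaginary mode, and C9-C2 makes up 66% of the stretching of the two forming bonds in the imaginary mode.

The next question concerns the electronic structure at the saddle point. The bond orders are of Wiberg's kind, in the IAO basis and the charges are IAO charges. The forming bonds show C3-C4 with a bond order of 0.25 at the transition state and C9-C2 with a bond order of 0.38. Along the four-carbon unit the saddle point carries C3-C6 with a bond order of 1.57, C6-C1 with a bond order of 1.29 and C1-C9 with a bond order of 1.44. The old alkene bond appears as C4-C2 with a bond order of 1.56. Measured as progress, C3-C4 has covered 25% of the way to its product bond order, and C9-C2 has covered 37% of the way to its product bond order. The two forming bonds have made 31% of their change in bond order on average, and the step has a synchronicity of 0.80 at the transition state. The blind forecast that the transition state would be central does not hold: the saddle point is early.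

The energies remain. Unless something else is named, barriers are counted from the minimum at the reactant end of the path and given in electronic energy, in the gas phase, at B3LYP-D3(BJ)/def2-SVP. For the step as a whole the calculation gives a reaction energy of -44.2 kcal/mol in electronic energy between the minima at the two ends of the path at B3LYP-D3(BJ)/def2-SVP in the gas phase. One further functional on the same structures gives a barrier of 16.7 kcal/mol in electronic energy above the minimum at the reactant end of the path at M06-2X/6-31G(d)//B3LYP-D3(BJ)/def2-SVP in the gas phase. Another gives a barrier of 11.9 kcal/mol in electronic energy above the minimum at the reactant end of the path at PBE0-D3(BJ)/def2-SVP//B3LYP-D3(BJ)/def2-SVP in the gas phase. Its counterpart with the larger basis set gives a barrier of 12.7 kcal/mol in electronic energy above the minimum at the reactant end of the path at PBE0-D3(BJ)/def2-TZVP//B3LYP-D3(BJ)/def2-SVP in the gas phase. The functional of the optimisation itself gives a barrier of 14.0 kcal/mol in electronic energy above the minimum at the reactant end of the path at B3LYP-D3(BJ)/def2-SVP in the gas phase. The blind forecast of 24.5 kcal/mol for the barrier in electronic energy above the minimum at the reactant end of the path at B3LYP-D3(BJ)/def2-SVP in the gas phase turned out 10.5 kcal/mol too high.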